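The question: which bonds change between the reacting atoms in `C[C:6](C)=[CH:3]N.C=[CH:5][NH:4]C>>C=[CH:5][C@@H:3](N)[C:6](C)(C)[NH:4]C`, and how far and which way is the barrier of this step corrected? The bonds change in a ring of four atoms at the saddle point: C3, C5, N4 and C6. The steps classed with this one are steps that start from two molecules, taken from a public data set and computed anew; they share one pattern of bonds with it: a carbon-carbon bond forms, a carbon-nitrogen bond forms, a carbon-nitrogen bond breaks and a carbon-carbon double bond becomes a single bond. Membership goes by the changing bonds and by which of them share an atom, not by what else the molecules bear; the largest member has 10 non-hydrogen atoms. One molecule, `C[C:6](C)=[CH:3]N`, is an alkene whose double bond joins C3 to C6. C3 bears an amino group and one hydrogen, and C6 bears two methyl groups. The other molecule, `C=[CH:5][NH:4]C`, is a vinyl amine. Its C5 bears one hydrogen and is joined by a double bond to a methylene end, and its N4 bears one hydrogen and a methyl group. Between these two molecules, C5-C3 forms and N4-C6 forms, N4-C5 breaks, and C6-C3 drops to a single bond. The product, `C=[CH:5][C@@H:3](N)[C:6](C)(C)[NH:4]C`, has two new bonds: through C5-C3, the vinyl group now stands on C3, beside the amino group and the hydrogen, and through N4-C6, the methylamino group now stands on C6, beside the two methyl groups. In this class two molecules meet at the saddle point; level, geometries and harmonic frequencies: B3LYP-D3(BJ)/def2-SVP, gas phase; both barriers count from the separated molecules. At absolute zero the vibrations still hold energy, the zero-point energy; its change up to the saddle point corrects the electronic barrier. +1.3 kcal/mol: that is the correction of this step, whose barrier is 59.2 kcal/mol in electronic energy and 60.5 kcal/mol with zero-point energy. 210 steps of the class are counted: their median correction is +1.1 kcal/mol, and four of five run from +0.3 kcal/mol to +1.9 kcal/mol; this step's correction lies inside that range. The rule to carry over: electronic barrier plus 1.1 kcal/mol gives the barrier with zero-point energy, within 0.8 kcal/mol for at least four in five counted steps. This step's own sum, 60.3 kcal/mol, misses the computed 60.5 kcal/mol by 0.2 kcal/mol: inside the margin.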